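`Fc1ccccc1[C:6]#[N+:3][S-:9].COC(=O)[CH:1]=[CH2:5]>>COC(=O)[C@@H:1]1[S:9][N:3]=[C:6](c2ccccc2F)[CH2:5]1`

`Fc1ccccc1[C:6]#[N+:3][S-:9].C[CH:1]=[CH2:5]>>C[C@H:1]1[S:9][N:3]=[C:6](c2ccccc2F)[CH2:5]1`

One class holds both reactions shown: taken from left to right as drawn, either one is a 1,3-dipolar cycloaddition of a nitrile sulfide to an alkene.

The single change between the two reactions is the group on C1: a methoxycarbonyl group in the methoxycarbonyl member, a methyl group in the methyl member. The left-hand side of each reaction holds two separate molecules. One of them is common to both members: the nitrile sulfide, in which C6 bears an ortho-fluorophenyl group and a triple bond to N3, N3 carries a positive formal charge, and S9, bonded to N3, carries a negative one. The other is the alkene, with a methylene end at C5 and a double bond C5-C1. The right-hand side of each reaction holds one molecule, a neutral five-membered ring of C1, S9, N3, C6 and C5. This ring has two bonds that the left-hand side lacks, C6-C5 and S9-C1. No pair of atoms bonded on the left-hand side is parted on the right-hand side. C5-C1 drops to a single bond, C6-N3 is a double bond in place of the triple bond, and the formal charges on N3 and S9 are gone. On the left-hand side the changed group sits on C1, an alkene carbon and thus an atom whose bonds change. On the right-hand side it sits on that same atom, now a ring carbon bonded to S9 and C5. The methoxycarbonyl group is attached through its carbonyl carbon, the methyl group through its single carbon.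

The level B3LYP-D3(BJ)/def2-SVP and electronic energy are common to the four reaction energies; a difference of 1.0 kcal/mol or less is too close to call; above that, the lower reaction energy is the more negative or less positive one; a reaction energy is, for both members, the difference between the separate, relaxed molecules of the two sides, left-hand side subtracted from right-hand side; the four numbers rest on the structures optimised in the gas phase. In the gas phase the methoxycarbonyl member shows a reaction energy of -44.3 kcal/mol, the methyl member one of -45.8 kcal/mol; the difference comes to 1.5 kcal/mol, and the lower value belongs to the methyl member. The reaction energies in a conductor-like polarizable continuum model of toluene are -43.0 kcal/mol (the methoxycarbonyl member) and -44.9 kcal/mol (the methyl member): a difference of 1.9 kcal/mol, and the methyl member lies lower. The difference, the methyl member's reaction energy less the methoxycarbonyl member's, is what a formal exchange would cost or give: the methyl member's reaction forwards together with the methoxycarbonyl member's backwards. From the gas phase to the conductor-like model of toluene, +1.3 kcal/mol is the shift of the methoxycarbonyl member's reaction energy and +0.9 kcal/mol that of the methyl member's: the difference goes from -1.5 kcal/mol to -1.9 kcal/mol, a change of 0.4 kcal/mol. The count for this class covers 1,131 pairs built from 621 reactions: one reaction energy shifts by 1.4 kcal/mol and a pair's difference by 0.4 kcal/mol (median sizes); in eight pairs out of ten the difference changes by 0.8 kcal/mol at most; of 879 pairs with a lower member in the gas phase, that member is still the lower in the conductor-like model of toluene in 854, the other one in 1, and the call is too close in 24; that count includes this pair. Looking ahead to the next pair of this class, carry the difference in the gas phase over unchanged; eight times out of ten the difference in the conductor-like model of toluene lies within 0.8 kcal/mol of that; in 854 of the 879 ranked pairs the lower member stays the same; single reaction energies are shifted at least twice as much, 1.4 kcal/mol against 0.4 kcal/mol in the median; the counts compare one setting with the other and give no verdict on the continuum model. For this pair the rule is off by 0.4 kcal/mol, a miss within the 0.8 kcal/mol that covers eight pairs in ten; the methyl member stays the lower member, in the gas phase and in the conductor-like model of toluene.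

How often such an estimate holds was counted on some computed cases of the class; for further cases it may hold less often.

B3LYP-D3(BJ)/def2-SVP puts the gas-phase reaction energies too high: on the same geometries ωB97M-V/def2-TZVP gives -52.1 kcal/mol for the methoxycarbonyl member and -53.3 kcal/mol for the methyl member.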